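Take the step `COC(=O)O[C@@H]1C[C@@:7]2(C)[N:2]=[CH:8][C@@H:1]1[N:3]=[N:6]2>>COC(=O)O[C@@H]1C[C:7](C)=[N:2][CH:8]=[CH:1]1.[N:3]#[N:6]`: how high is its barrier, and what does its transition state look like?

The forecaster thought of a concerted event in which both carbon-nitrogen bonds to the leaving nitrogens would open in one motion. We can follow that thought on the drawing, so let us read the drawing first. In `COC(=O)O[C@@H]1C[C@@:7]2(C)[N:2]=[CH:8][C@@H:1]1[N:3]=[N:6]2`, C7 carries a methyl group and is bonded to N2, N6 and a ring methylene. C1 carries a hydrogen and is bonded to N3, C8 and the ring carbon that bears the carbonate group. C7 and C1 are linked through three bridges: N2 and C8, N6 and N3, and the two ring carbons on the carbonate side. N3 and N6 are joined by a double bond, and so are N2 and C8.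

In the step, C7-N6 and N3-C1 break. C7-N2 and C1-C8 each rise to a double bond, C8-N2 drops to a single bond, and N6-N3 rises to a triple bond. What stays behind is `COC(=O)O[C@H]1C=CN=C(C)C1`, a ring of six atoms, beside `N#N`.

The forecaster reasoned that the two breaking bonds would differ. It argued that the methyl group and the lone pair on N2 would stabilise positive character developing at C7, so C7-N6 should break further ahead. C1 was thought to tolerate less charge, so N3-C1 should lag. The forecaster expected C7-N6 to be the longer of the two at the transition state. The forecaster reasoned that the nitrogen-nitrogen bond would be only partway to a triple bond at that point. It also reasoned that the ring would not yet have flattened. It concluded that the transition state would be central. The forecaster argued that the height of the barrier would come from stretching two bonds together and from flattening the ring. It judged that the substitution at C7 would help.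

Now to what the calculation gives, and two conventions come first. Energies are given in electronic energy at ωB97M-V/def2-TZVP//B3LYP-D3(BJ)/def2-SVP in the gas phase, unless something else is named, and a barrier is counted from the reactant at its lowest located minimum. By bond order is meant the Wiberg bond order in the IAO basis, by charge the IAO charge, at B3LYP-D3(BJ)/def2-SVP.

For the step as a whole, the calculation gives a reaction energy of -36.5 kcal/mol in electronic energy between the separate, relaxed molecules of the two sides at ωB97M-V/def2-TZVP//B3LYP-D3(BJ)/def2-SVP in the gas phase. For the climb to the saddle point, on the geometries optimised at B3LYP-D3(BJ)/def2-SVP, the saddle point's and those of the minima on both sides, the barrier in electronic energy above the reactant at its lowest located minimum in the gas phase comes to 6.2 kcal/mol at B3LYP-D3(BJ)/def2-SVP, 8.9 kcal/mol at PBE0-D3(BJ)/def2-TZVP, 9.9 kcal/mol at ωB97X-D/6-311+G(d,p), 9.9 kcal/mol at ωB97X-D/def2-TZVP and 9.7 kcal/mol at ωB97M-V/def2-TZVP. The blind forecast of 27.0 kcal/mol for the barrier in electronic energy above the reactant at its lowest located minimum at ωB97M-V/def2-TZVP//B3LYP-D3(BJ)/def2-SVP in the gas phase came out 17.3 kcal/mol too high.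

Next come the two bonds that break. The optimised reactant has C7-N6 measuring 1.52 Å at the reactant end of the path, and the saddle point has C7-N6 measuring 1.80 Å at the transition state. The forecast of 2.30 Å for C7-N6 came out 0.50 Å too long.

Turning to the bond at C1, the path starts from N3-C1 measuring 1.51 Å at the reactant end of the path and reaches N3-C1 measuring 1.83 Å at the transition state. The forecast of 1.98 Å for N3-C1 came out 0.15 Å too long, which counts as a hit.

How far along are the bonds at the saddle point? The bond order of C7-N6 at the transition state, 0.58, and that of N3-C1, 0.58, are about the same. Around the ring, the optimised saddle point shows C7-N2 with a bond order of 1.24 at the transition state and C1-C8 with a bond order of 1.23. The remaining pair stands at N6-N3 with a bond order of 2.33 and C8-N2 with a bond order of 1.60. C7-N6 has made 36% of its change in bond order, and N3-C1 has made 38% of its change in bond order. N3-C1 and C7-N6 are about equally far along at the transition state. Along the path the bonds change in one stage, and along the path N3-C1 and C7-N6 change together. The two breaking bonds have made 37% of their change in bond order on average at the transition state. The blind forecast that the transition state would be central does not hold: the saddle point is early.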